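The organic azide `N#CC[N:4]=[N+:2]=[N-:3]` and the terminal alkyne `CCCC[C:9]#[CH:1]` can join in two ways, and both ways begin from these same two molecules. The azide offers two ends to the alkyne: N4, which carries the cyanomethyl group, and the terminal N3, with N2 standing between them. The alkyne offers two carbons: C9, which carries the butyl chain, and C1, which carries a hydrogen. Each end of the azide has to find one carbon of the alkyne, and there are two ways of pairing them.

The substituted carbon at terminal nitrogen path is drawn as `N#CC[N:4]=[N+:2]=[N-:3].CCCC[C:9]#[CH:1]>>CCCC[c:9]1[n:3][n:2][n:4](CC#N)[cH:1]1`. Here N3-C9 forms and N4-C1 forms, and the product is `CCCCc1cn(CC#N)nn1`. The substituted carbon at substituted nitrogen path is drawn as `N#CC[N:4]=[N+:2]=[N-:3].CCCC[C:9]#[CH:1]>>CCCC[c:9]1[n:4](CC#N)[n:2][n:3][cH:1]1`. Here N4-C9 forms and N3-C1 forms, and the product is `CCCCc1cnnn1CC#N`.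

Both products hold a five-membered ring of three nitrogen atoms and two carbon atoms. They differ in where the two substituents stand. In the product of the substituted carbon at terminal nitrogen path, the ring carbon with the butyl chain and the ring nitrogen with the cyanomethyl group are separated by the ring carbon with the hydrogen. In the other product, those two ring atoms are bonded directly to one another. The cyano group and the butyl chain stay attached throughout as drawn, and neither takes part in the ring.

The drawings leave several questions open. How far have the new bonds come when each path reaches its transition state? How high is each barrier, and can the two be told apart? Do the two new bonds of a path keep pace with each other, and does that balance differ between the paths? How is charge spread over the reacting atoms at each saddle point?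

The saddle points come first, and a convention is needed to describe them: the charges are IAO charges and the bond orders are of Wiberg's kind, in the IAO basis, at B3LYP-D3(BJ)/def2-SVP. Following each pairing up to its saddle point, the calculation finds that the transition state is early in both paths. Set side by side at that point, the two paths are about the same in the mean share of their change in bond order that the two forming bonds have made and the charge on N3, all at the transition state.

The height of each saddle point is the next question. The setting, unless another is named: electronic energy, ωB97M-V/def2-TZVP//B3LYP-D3(BJ)/def2-SVP, the gas phase, with a barrier measured from the separated molecules. For the two saddle points, the barrier in electronic energy above the separated molecules at ωB97M-V/def2-TZVP//B3LYP-D3(BJ)/def2-SVP in the gas phase on the substituted carbon at terminal nitrogen path, 19.3 kcal/mol, and that on the substituted carbon at substituted nitrogen path, 18.6 kcal/mol, are about the same. Put as a gap, the barrier in electronic energy above the separated molecules at ωB97M-V/def2-TZVP//B3LYP-D3(BJ)/def2-SVP in the gas phase of the substituted carbon at substituted nitrogen path and that of the substituted carbon at terminal nitrogen path lie 0.7 kcal/mol apart, which counts as about the same. On a verdict between the pairings, the substituted carbon at substituted nitrogen path and the substituted carbon at terminal nitrogen path lie too close to name a winner. The two products can be set beside each other as well, and the reaction energy in electronic energy between the separate, relaxed molecules of the two sides at ωB97M-V/def2-TZVP//B3LYP-D3(BJ)/def2-SVP in the gas phase on the substituted carbon at terminal nitrogen path, -73.6 kcal/mol, and that on the substituted carbon at substituted nitrogen path, -74.2 kcal/mol, are about the same.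

What remains is the difference between the two saddle points, taken one question at a time. The balance of the new bonds is the place to start. On the pairing of N3 with C9, at the transition state of the substituted carbon at terminal nitrogen path, N3-C9 and N4-C1 are about equally far along. Across the two paths, the measure of that balance is the synchronicity, and the synchronicity at the transition state of the substituted carbon at substituted nitrogen path, 0.84, is smaller than that at the transition state of the substituted carbon at terminal nitrogen path, 0.98.

The next question concerns the reacting atoms, N4 and the two alkyne carbons. The calculation assigns a charge of -0.22 e on N4 at the transition state of the substituted carbon at terminal nitrogen path, with a charge of -0.20 e on C1 and a charge of -0.02 e on C9. Turning to the other pairing, the computed charges are a charge of -0.24 e on N4 at the transition state of the substituted carbon at substituted nitrogen path, a charge of 0.03 e on C9 and a charge of -0.22 e on C1.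

One further comparison concerns the same two saddle points: the barrier in electronic energy above the separated molecules at B3LYP-D3(BJ)/def2-SVP in the gas phase on the substituted carbon at terminal nitrogen path, 13.5 kcal/mol, is higher than that on the substituted carbon at substituted nitrogen path, 12.0 kcal/mol.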